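`CC(C)[C:6](C)=[C:7]=O.FC[CH:4]=[O:1]>>CC(C)[C@@:6]1(C)[C:7](=O)[O:1][C@H:4]1CF`

`CO[C:6](C)=[C:7]=O.FC[CH:4]=[O:1]>>CO[C@:6]1(C)[C:7](=O)[O:1][C@@H:4]1CF`

The pair shown is made of two reactions of a single class: each time, from left to right as drawn, a [2+2] cycloaddition of a ketene with a carbonyl compound to a beta-lactone.

The single change between the two reactions is the group on C6: the isopropyl member carries an isopropyl group there, and the methoxy member a methoxy group, bonded through its oxygen atom. Each left-hand side holds two molecules. One is a ketene, in which C6 is doubly bonded to C7, C7 is doubly bonded to the ketene oxygen, and C6 also bears a methyl group. The other, the same molecule in both members, is an aldehyde whose carbonyl carbon C4 is doubly bonded to O1 and bears a hydrogen atom and a fluoromethyl group. Each right-hand side holds one molecule, a beta-lactone with a four-membered ring. The ring atoms are C6, C7, O1 and C4, in that order, and C7 is the carbonyl carbon of the lactone. Two bonds form, C6-C4 and C7-O1. C6-C7 drops to a single bond, and C4-O1 drops to a single bond. On both sides of each reaction the changed group sits directly on C6, an atom whose bonds change: on a ketene carbon at the left, on a ring carbon at the right.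

The same structures, those optimised at B3LYP-D3(BJ)/def2-SVP, are used at both levels; reaction energies are ranked with their signs, the more negative being the lower, and not ranked at 1.0 kcal/mol or less apart; the four reaction energies are electronic energies, computed for the gas phase; for both members the reaction energy is taken between the separate, relaxed molecules of the two sides, right-hand side less left-hand side. At M06-2X/def2-TZVP the reaction energy of the isopropyl member is -34.7 kcal/mol and that of the methoxy member -43.7 kcal/mol: a difference of 9.0 kcal/mol, and the methoxy member lies lower. Taken at ωB97M-V/def2-TZVP, the reaction energy is -36.6 kcal/mol in the isopropyl member's case and -45.1 kcal/mol in the methoxy member's; the two differ by 8.5 kcal/mol, with the methoxy member the lower. Subtracting the isopropyl member's reaction energy from the methoxy member's gives the energy of a formal exchange: the methoxy member's reaction forwards, the isopropyl member's backwards. The shifts from M06-2X/def2-TZVP to ωB97M-V/def2-TZVP are -1.9 kcal/mol (the isopropyl member) and -1.4 kcal/mol (the methoxy member); the difference was -9.0 kcal/mol and becomes -8.5 kcal/mol: a change of 0.5 kcal/mol. Within the class (461 counted pairs from 357 reactions), a reaction energy shifts by 1.6 kcal/mol in the median, a difference by 0.3 kcal/mol (sizes only); eight in ten differences change by 0.5 kcal/mol at most; a lower member is named at M06-2X/def2-TZVP in 388 pairs; at ωB97M-V/def2-TZVP that member stays lower in 384, gives way in none, and the call is too close in 4; the pairs counted for the class include this pair. On a further pair from this class, the difference at M06-2X/def2-TZVP is kept as the estimate at ωB97M-V/def2-TZVP, with 0.5 kcal/mol either way covering eight cases out of ten; of the 388 ranked pairs the ranking survives in 384; single reaction energies are shifted at least twice as much, 1.6 kcal/mol against 0.3 kcal/mol in the median; the 0.5 kcal/mol reflects how the differences scatter, not how accurate either level is. In this pair the difference changes by 0.5 kcal/mol, within the rule's 0.5 kcal/mol; at M06-2X/def2-TZVP as at ωB97M-V/def2-TZVP, the lower reaction energy belongs to the methoxy member.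

How often such an estimate holds was counted on some computed cases of the class; for further cases it may hold less often.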